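Here is a step I keep looking at, `COc1ccccc1[C@:7]1(C)[CH2:9][C:2](=O)[O:4]1>>COc1ccccc1[C:7](C)=[O:4].O=[C:2]=[CH2:9]`: what happens in it, and how high is its barrier?

Begin with the bonds that have to be made and broken. C9-C7 breaks and O4-C2 breaks, and no bond forms between atoms that stand unbonded in the reactant. The step drawn here, read from left to right, is a [2+2] cycloreversion of a beta-lactone to a ketene and a carbonyl compound.

Look at the left side. The reactant `COc1ccccc1[C@:7]1(C)[CH2:9][C:2](=O)[O:4]1` is one molecule with a four-membered ring in it. Going round the ring you meet C7, C9, C2 and O4, and then C7 again. C2 is the carbonyl carbon of the lactone: it bears an oxygen outside the ring by a double bond, and its single bond to O4 is the ester link. O4 carries nothing beyond its two ring bonds, to C2 and to C7. C9 is a methylene carbon between C7 and C2, with its two hydrogens. C7 has four different neighbours: O4, C9, a methyl group and an aryl ring, and it is a stereocentre as drawn. That aryl ring is a benzene ring with a methoxy group on the ring carbon next to the one attached to C7.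

The two bonds that break share no atom, and the ring comes apart into two molecules. In `COc1ccccc1[C:7](C)=[O:4]`, C7-O4 rises to a double bond, and C7, with its methyl group and aryl ring, is the carbon of a ketone. In `[CH2:9]=[C:2]=O`, C9-C2 rises to a double bond, and C2 now bears two double bonds, one to C9 and one to its oxygen.

Both barriers are electronic energies in the gas phase, counted from the reactant at its lowest located minimum, on geometries from B3LYP-D3(BJ)/def2-SVP. -0.8 kcal/mol: by so much this step's barrier moves from B3LYP/def2-SVP, 49.5 kcal/mol, to B3LYP-D3(BJ)/def2-SVP, 48.7 kcal/mol. Over 161 steps of the class, computed alike, that change has a median of -0.6 kcal/mol; its middle eight tenths run from -1.1 kcal/mol to 0.0 kcal/mol: this step lies inside that span. What to allow for on a next step of this class computed alike: 0.6 kcal/mol around the barrier at B3LYP/def2-SVP with the class's median added, as in eight of ten or more of these steps. Held against this step: the sum, 48.9 kcal/mol, lies 0.2 kcal/mol from the barrier at B3LYP-D3(BJ)/def2-SVP, 48.7 kcal/mol: inside the allowance.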